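`O=C(C(F)(F)F)[C:3]1=[CH:6][C@H:9](c2ccccc2)[S:4](=O)(=O)[CH2:1]1>>O=C(C(F)(F)F)[C:3](/[CH:6]=[CH:9]\c1ccccc1)=[CH2:1].O=[S:4]=O`

`O=[N+]([O-])[C:3]1=[CH:6][C@H:9](c2ccccc2)[S:4](=O)(=O)[CH2:1]1>>O=[N+]([O-])[C:3](/[CH:6]=[CH:9]\c1ccccc1)=[CH2:1].O=[S:4]=O`

The pair shown is made of two reactions of a single class: from left to right as drawn, a cheletropic loss of sulfur dioxide from a 3-sulfolene to a diene each time.

The two structures differ in one group: the trifluoroacetyl member carries a trifluoroacetyl group where the nitro member carries a nitro group. On the left-hand side of each reaction stands one molecule built on a five-membered ring of four carbons and one sulfur, and that sulfur bears two oxygens. Around the ring the atoms run C3, C6, C9, S4, C1, with the ring double bond between C3 and C6 and a phenyl group on C9. On the right-hand side stand two molecules: sulfur dioxide, which holds S4, and an open-chain diene with the carbon chain C1, C3, C6, C9. In both reactions C9-S4 breaks and C1-S4 breaks, so S4 has no bond to carbon on the right-hand side and the ring is gone. C9-C6 rises to a double bond, C3-C1 rises to a double bond, and C6-C3 drops to a single bond. The changed group sits on C3 on both sides, and C3 is itself an atom whose bonds change. The trifluoroacetyl group is attached there through its carbonyl carbon, the nitro group through its nitrogen. On the left-hand side C3 is next to C1, which is bonded to S4; on the right-hand side C3 is an inner carbon of the diene, joined to the methylene end C1 and to C6.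

A reaction energy is, for both members, the difference between the separate, relaxed molecules of the two sides, left-hand side subtracted from right-hand side; what is compared throughout is the electronic reaction energy in the gas phase; reaction energies are ranked with their signs, the more negative being the lower, and not ranked at 1.0 kcal/mol or less apart; the four numbers rest on the structures optimised at B3LYP-D3(BJ)/def2-SVP.

For the reaction energy at B3LYP/def2-SVP the calculation returns 3.7 kcal/mol for the trifluoroacetyl member and 0.4 kcal/mol for the nitro member: a difference of 3.3 kcal/mol, and the nitro member lies lower.

The reaction energies at B3LYP-D3(BJ)/def2-SVP are 11.5 kcal/mol (the trifluoroacetyl member) and 8.1 kcal/mol (the nitro member): a difference of 3.4 kcal/mol, and the nitro member lies lower.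

Run the nitro member's reaction forwards and the trifluoroacetyl member's backwards, on paper: the energy of that exchange is the nitro member's reaction energy less the trifluoroacetyl member's.

Putting B3LYP-D3(BJ)/def2-SVP in place of B3LYP/def2-SVP shifts the trifluoroacetyl member's reaction energy by +7.8 kcal/mol and the nitro member's by +7.7 kcal/mol; the difference was -3.3 kcal/mol and becomes -3.4 kcal/mol: a change of 0.1 kcal/mol.

Within the class (397 counted pairs from 293 reactions), the median sizes are 7.8 kcal/mol for the shift of a reaction energy and 0.3 kcal/mol for the change of a difference; in eight pairs out of ten the change stays at 0.9 kcal/mol or less; for the 300 pairs that can be ranked at B3LYP/def2-SVP, the ranking at B3LYP-D3(BJ)/def2-SVP is the same in 284, reversed in none and too close to call in 16; this pair is part of that count.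

In the case of one more pair from this class, carry the difference at B3LYP/def2-SVP over unchanged; eight times out of ten the difference at B3LYP-D3(BJ)/def2-SVP lies within 0.9 kcal/mol of that; of the 300 ranked pairs the ranking survives in 284; for a single reaction energy the median shift is 7.8 kcal/mol, two times the difference's 0.3 kcal/mol or more; the accuracy of either level is not what these counts test.

Carried over unchanged, this pair's difference would be off by 0.1 kcal/mol, within the 0.9 kcal/mol allowed; the ranking is the same both times: the nitro member lies lower at B3LYP/def2-SVP and at B3LYP-D3(BJ)/def2-SVP.

How often such an estimate holds was counted on some computed cases of the class; for further cases it may hold less often.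

On the same geometries the more reliable ωB97M-V/def2-TZVP gives reaction energies of +19.0 kcal/mol for the trifluoroacetyl member and +16.0 kcal/mol for the nitro member.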